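What barrier, what lengths of the forming bonds and what look of the transition state belong to the step `C1CC1[N+:6](=[CH2:1])[O-:8].C[C:4]#[C:5]c1ccccc1Cl>>C[C:4]1=[C:5](c2ccccc2Cl)[CH2:1][N:6](C2CC2)[O:8]1`?

The forecaster saw the structures, the bonds that change, the level of theory and the medium, and it saw no number of the calculation. As drawn, from left to right, this step is a 1,3-dipolar cycloaddition of a nitrone to an alkyne. Partner A is `[CH2:1]=[N+:6]([O-:8])C1CC1`, which bears C1, N6 and O8, and partner B is `C[C:4]#[C:5]c1ccccc1Cl`, which bears C4 and C5.

The structures give the following. C1 is a methylene carbon double-bonded to the positively charged N6. N6 also bears the negatively charged O8 and a cyclopropyl ring. C4 carries a methyl group. C5 carries an aryl ring with a chlorine at the position next to the point of attachment. Two bonds form, C1-C5 and O8-C4. C1-N6 drops to a single bond. C5-C4 is triple in partner B and double in the product. The product `CC1=C(c2ccccc2Cl)CN(C2CC2)O1` holds a five-membered ring with one carbon-carbon double bond.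

The forecaster began with the barrier. It reasoned that the conjugation between the triple bond and the aryl ring would be partly lost on the way up. It argued that the ortho chlorine would force the ring to twist and would make the approach to C5 harder. The forecaster thought the cyclopropyl group too remote from the forming bonds to change much. It reasoned that bending the linear triple bond would add a further cost. From these points the forecaster inferred a figure for the barrier in enthalpy above the separated molecules.

The lengths came next. The forecaster expected both forming bonds to be stretched by the linear start of the alkyne. It reasoned that the nitrone carbon C1 would be the softer end of the dipole. It argued that the aryl-bearing C5 would best stabilise the forming bond. The forecaster concluded that C1-C5 should be the shorter of the two and that O8-C4 should trail it.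

The look of the transition state was the last question. The forecaster pictured long bonds and an alkyne only partly bent at the saddle point. It reasoned that the reaction would release too little energy to be very early. The forecaster concluded that the transition state would be central.

The calculation comes next. Unless the sentence names something else, read every energy as enthalpy at ωB97M-V/def2-TZVP on geometries from B3LYP-D3(BJ)/def2-SVP in the gas phase and every barrier as measured from the separated molecules. The optimised geometry level alone yields a 7.1 kcal/mol barrier at B3LYP-D3(BJ)/def2-SVP in the gas phase, in electronic energy, above the separated molecules. The figure that the question asks for is a 12.5 kcal/mol barrier at ωB97M-V/def2-TZVP//B3LYP-D3(BJ)/def2-SVP in the gas phase, in enthalpy, above the separated molecules. The blind forecast of 18.0 kcal/mol for the barrier in enthalpy above the separated molecules at ωB97M-V/def2-TZVP//B3LYP-D3(BJ)/def2-SVP in the gas phase lies 5.5 kcal/mol over the calculated value.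

The whole step comes with a reaction energy of -49.1 kcal/mol at ωB97M-V/def2-TZVP//B3LYP-D3(BJ)/def2-SVP in the gas phase, in enthalpy, between the separate, relaxed molecules of the two sides. Reaching the saddle point asks something of each partner, and the electronic distortion energy of partner A at B3LYP-D3(BJ)/def2-SVP in the gas phase, 12.5 kcal/mol, and that of partner B, 13.2 kcal/mol, are about the same. Against this cost stands an electronic interaction energy of -18.7 kcal/mol between the two distorted partners at the transition state at B3LYP-D3(BJ)/def2-SVP in the gas phase. On the frontier orbitals, the gap from the HOMO of partner B to the LUMO of partner A at B3LYP-D3(BJ)/def2-SVP, 5.6 eV, is larger than the gap from the HOMO of partner A to the LUMO of partner B at B3LYP-D3(BJ)/def2-SVP, 5.0 eV.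

Now the geometry of the saddle point, beginning with the carbon-carbon bond in the making. The optimised structure has C1-C5 at 2.19 Å at the transition state. The forecast of 2.22 Å for C1-C5 is 0.03 Å longer than the calculated value and counts as a hit. The carbon-oxygen bond is the second length to read, and there the structure has O8-C4 at 2.06 Å. The forecast of 2.30 Å for O8-C4 is 0.24 Å longer than the calculated value. The forecast that C1-C5 would be the shorter of the two forming bonds does not hold. In the product these two bonds stand at C1-C5 at 1.52 Å at the product end of the path and O8-C4 at 1.37 Å.

What remains is how far the step has come at the saddle point. The charges are IAO charges and the bond orders are of Wiberg's kind, in the IAO basis, at B3LYP-D3(BJ)/def2-SVP. The path runs in one stage. Between the partners, partner A has given up 0.05 e of charge at the transition state, and partner B has taken up 0.05 e of charge at the transition state. For the forming bonds, the bond order of C1-C5 at the transition state, 0.33, and that of O8-C4, 0.33, are about the same. Around the ring the calculation has a C1-N6 bond order of 1.40 at the transition state, a C5-C4 bond order of 2.35 and an N6-O8 bond order of 1.21. C1-C5 has made 34% of its change in bond order, and O8-C4 has made 32% of its change in bond order. C1-C5 and O8-C4 are about equally far along at the transition state. The two forming bonds have made 33% of their change in bond order on average at the transition state. The blind forecast that the transition state would be central does not hold: the saddle point is early.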